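`C[C:9]12N[C:3]1(N)[CH:1](C)[O:7]2`

We put the marker on C9-C3, the bond that the opening step breaks, and we ask what hangs on it in the drawing. The starting molecule is `CC1OC2(C)NC12N`, with labels `C[C:9]12[O:7][CH:1](C)[C:3]1(N)[NH:2]2`. It holds two small rings fused along one bond: a four-membered ring with one oxygen in it and a three-membered ring with one nitrogen in it. C9, O7, C1 and C3 make up the ring with the oxygen. C9, C3 and N2 make up the ring with the nitrogen. The bond under our marker belongs to both rings. Around the rings we read a methyl group on C9, a methyl group and a hydrogen on C1, an amino group on C3 and a hydrogen on N2.

In step 1 C9-C3 and C1-O7 break. These two bonds sit opposite each other in the ring with the oxygen. With both of them gone, that ring is cut into two units of two atoms each: C9 with O7, and C3 with C1. The drawings show what becomes of the two bonds that remain: C3-C1 rises to a double bond, and C9-O7 rises to a double bond. The three-membered ring has C9-C3 as one of its sides, and with that bond lost it has opened as well. N2 alone ties the two units, bonded to C9 on one hand and to C3 on the other. The product of this step is `C/C=C(/N)NC(C)=O`, with labels `C[C:9](=[O:7])[NH:2]/[C:3](N)=[CH:1]\C`. We read the labelled form from left to right: a methyl group on C9, C9 doubly bonded to O7, N2 with its hydrogen between C9 and C3, an amino group on C3, and C3 doubly bonded to C1, which carries a hydrogen and a methyl group. Both rings have opened.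

How far has each of the four bonds come at the saddle point? The reacting atoms form a ring of four atoms there. A word on terms: by bond order is meant the Wiberg bond order in the IAO basis, by charge the IAO charge, at B3LYP-D3(BJ)/def2-SVP on the data set's geometries. The optimised geometry has C9-C3 at 1.67 Å and C1-O7 at 2.11 Å at the saddle point of step 1. For the two bonds that break we find C9-C3 with a bond order of 0.58 and C1-O7 with a bond order of 0.33. For the two that become double bonds we find C3-C1 with a bond order of 1.16 and C9-O7 with a bond order of 1.25.

How high does this saddle point stand? What is given here are electronic energies, without zero-point or thermal corrections, at B3LYP-D3/TZVP in the gas phase, and a barrier counts from the molecule before its step, optimised on its own. Energies: the RGD1 data set's own, at B3LYP-D3/TZVP; bond orders and charges: ours, at B3LYP-D3(BJ)/def2-SVP on its geometries; the set tied each saddle point to its reaction by a trained classifier and reports no path followed from any of them at a DFT level. The data set lists step 1 in the opposite direction: there the side told here as the reactant is listed as the product, and the barrier told here is counted from the data set's own energies of the saddle point and of that side. For the opening of the two rings the calculation finds a barrier of 38.8 kcal/mol for step 1. Beside it stands a reaction energy of -59.8 kcal/mol for step 1. The way back has a reverse barrier of 98.6 kcal/mol for step 1.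

Labels run through the whole chain; which of several like atoms carries a label into the next step is our convention and no finding.

Now we look at the open-chain molecule as the reactant of the second step. C9 is the carbonyl carbon of the acetyl group and is bonded to N2. C1 is the outer carbon of the carbon-carbon double bond, and we reach it from N2 over C3. In step 2 C9-C1 forms and N2-C9 breaks. In the reactant the acetyl group sits on N2; in the product it sits on C1. The bonds between these two sites change with it in the drawings: N2-C3 rises to a double bond, and C3-C1 drops to a single bond. The product is `[H]/N=C(\N)[C@H](C)C(C)=O`, with labels `[H]/[N:2]=[C:3](\N)[C@H:1](C)[C:9](C)=[O:7]`. In it C1 carries a hydrogen, a methyl group, the acetyl carbon C9 and C3. C3 is doubly bonded to N2, which bears one hydrogen, and singly bonded to the amino group.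

What does the saddle point of this step look like? Here too the reacting atoms form a ring of four atoms: C9, N2, C3 and C1. Its geometry shows C9-C1 at 2.00 Å and N2-C9 at 1.57 Å at the saddle point of step 2. The acetyl carbon has C9-C1 with a bond order of 0.48 and N2-C9 with a bond order of 0.76. The three-atom bridge beneath it has N2-C3 with a bond order of 1.43 and C3-C1 with a bond order of 1.13. The climb comes out as a barrier of 45.1 kcal/mol for step 2. With it comes a reaction energy of 1.0 kcal/mol for step 2. The way back has a reverse barrier of 44.1 kcal/mol for step 2.

From the first structure to the last, by the labels: C9-C1 is there at the end and was not at the start; C9-C3, C1-O7 and N2-C9 were there at the start and are not at the end.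

What does the profile look like when we lay the two steps end to end on the board? The numbers do not say that a molecule would take this road: the data set holds each step as an entry of its own, and the joining is ours: one entry's product is the next entry's reactant, and its energies in the two entries agree within 0.05 kcal/mol. We mark the middle structure on the common scale, with the product of step 1 lying 59.8 kcal/mol below the starting molecule. On the two barriers: the largest barrier, 45.1 kcal/mol, is step 2's, and no rise to a later saddle point is larger: judged by electronic energy, step 2 is the slowest step of this chain. The highest point of this chain, the saddle point of step 1, does not belong to its slowest step: the largest barrier is step 2's. For the top of the profile, no point of this chain lies higher than the saddle point of step 1, 38.8 kcal/mol above the starting molecule. For the right-hand edge of the board, the end of this chain lies 58.8 kcal/mol below the starting molecule. The bookkeeping for the second saddle point is this: the product of step 1 lies 59.8 kcal/mol below the starting molecule; step 2's barrier is 45.1 kcal/mol; so its saddle point lies 14.7 kcal/mol below the starting molecule.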